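Let us begin with what the forecaster had in front of it: the two structures, the bonds that change, the level, the medium and what was asked. It had no number from the calculation, and for the moment neither do we. Here is the step as drawn on our board: `O=C1CC[N+:8](=[CH2:2])[N-:7]1.CCO[C:1]#[CH:6]>>CCO[C:1]1=[CH:6][N:7]2C(=O)CC[N:8]2[CH2:2]1`. The step drawn here, read from left to right, is a 1,3-dipolar cycloaddition of an azomethine imine to an alkyne. Partner A is `[CH2:2]=[N+:8]1CCC(=O)[N-:7]1`, which bears C2, N7 and N8, and partner B is `[CH:6]#[C:1]OCC`, which bears C1 and C6.

Let us read the drawing together. Partner A is a five-membered ring with a carbonyl group in it. The carbonyl carbon is bonded to N7, which carries the formal negative charge. Next to it, N8 carries the formal positive charge and a double bond out to the methylene end, C2. Partner B has an ethoxy group on C1 and a hydrogen on C6, with a triple bond between those two carbons. Two bonds form, C2-C1 and N7-C6. C2-N8 drops to a single bond, and C1-C6 ends as a double bond. The product has two five-membered rings that share a nitrogen-nitrogen bond.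

Now we follow the forecaster. It pictured C2 as the electrophilic end of the dipole and N7 as the nucleophilic end. The forecaster thought the ring carbonyl would temper N7 somewhat. It reasoned that the ethoxy oxygen would push density onto C6. It reasoned that C1 would be left relatively poor in electrons. The forecaster concluded that the drawn pairing would set poor against poor and rich against rich. It expected the barrier to sit above that of a strongly matched pair for that reason. The forecaster argued that a small rigid dipole and a reactive alkyne would still keep the climb in check. The forecaster expected C2-C1 to be the longer forming bond at the transition state, because C1 would be the carbon least inclined to accept an electrophile. It expected N7-C6 to be the shorter one, since the nitrogen lone pair should reach the terminal carbon easily. The forecaster judged that the transition state would be central.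

We turn to the calculation and stay with the forming bonds at the saddle point. The optimised structure has C2-C1 at 2.16 Å at the transition state. The forecast of 2.38 Å for C2-C1 turned out 0.22 Å too long. The same structure has N7-C6 at 2.36 Å. The forecast of 2.18 Å for N7-C6 turned out 0.18 Å too short. For comparison we write on the board C2-C1 at 1.51 Å at the product end of the path and N7-C6 at 1.40 Å.

How many stages lie between the two ends? The path has a single stage. For the state of the bonds we want a second measure. By bond order is meant the Wiberg bond order in the IAO basis, by charge the IAO charge, at B3LYP-D3(BJ)/def2-SVP. The saddle point has a C2-C1 bond order of 0.32 at the transition state and an N7-C6 bond order of 0.23. On the old multiple bonds we find a C2-N8 bond order of 1.40 and a C1-C6 bond order of 2.41. C2-C1 has covered 32% of the way to its product bond order, and N7-C6 has covered 22% of the way to its product bond order. On average the two forming bonds stand at 27% of their change in bond order. The blind forecast that the transition state would be central does not hold: this is an early transition state.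

Now we come to energies. The level is ωB97M-V/def2-TZVP//B3LYP-D3(BJ)/def2-SVP in the gas phase, the energies are given in electronic energy and a barrier is counted from the complex of the two partners, unless something else is named. We start with the frontier orbitals of the two partners. Partner A brings the HOMO of partner A at -6.2 eV at B3LYP-D3(BJ)/def2-SVP and the LUMO of partner A at -1.7 eV at B3LYP-D3(BJ)/def2-SVP. Partner B brings the HOMO of partner B at -6.5 eV at B3LYP-D3(BJ)/def2-SVP and the LUMO of partner B at 1.3 eV at B3LYP-D3(BJ)/def2-SVP. The gap from the HOMO of partner B to the LUMO of partner A at B3LYP-D3(BJ)/def2-SVP, 4.9 eV, is smaller than the gap from the HOMO of partner A to the LUMO of partner B at B3LYP-D3(BJ)/def2-SVP, 7.5 eV.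

What does it cost to bring the partners to their saddle-point shapes? The electronic distortion energy of partner A at B3LYP-D3(BJ)/def2-SVP in the gas phase, 11.0 kcal/mol, and that of partner B, 10.2 kcal/mol, are about the same. The partners in those shapes meet with an electronic interaction energy of -15.1 kcal/mol between the two distorted partners at the transition state at B3LYP-D3(BJ)/def2-SVP in the gas phase. For the step as a whole the calculation has a reaction energy of -58.9 kcal/mol in electronic energy between the minima at the two ends of the path at ωB97M-V/def2-TZVP//B3LYP-D3(BJ)/def2-SVP in the gas phase.

That leaves the height of the saddle point. Level after level on the same structures (the saddle point and the minima on both sides, from B3LYP-D3(BJ)/def2-SVP), the barrier in electronic energy above the complex of the two partners in the gas phase reads 13.0 kcal/mol at B3LYP-D3(BJ)/def2-SVP, 12.1 kcal/mol at B3LYP-D3(BJ)/6-31G(d), 15.5 kcal/mol at B3LYP-D3(BJ)/def2-TZVP, 16.8 kcal/mol at ωB97X-D/6-311+G(d,p) and 16.0 kcal/mol at ωB97M-V/def2-TZVP. The blind forecast of 14.5 kcal/mol for the barrier in electronic energy above the complex of the two partners at ωB97M-V/def2-TZVP//B3LYP-D3(BJ)/def2-SVP in the gas phase turned out 1.5 kcal/mol too low, which counts as a hit.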